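Look at what sits on the reacting atoms in `[CH:3]#[N+:2][NH-:7].CC(C)O[C:5]1=[CH:4]CCC1>>CC(C)O[C@:5]12CCC[C@H:4]1[NH:7][N:2]=[CH:3]2`. C5 carries the isopropoxy group and belongs to a five-membered ring, while its double-bond partner C4 carries one hydrogen. On the other molecule, C3 is a terminal carbon with one hydrogen, triply bonded to N2, which bears the positive formal charge. N7 has one hydrogen and the negative formal charge.

Which bonds change? C3-C5 forms and N7-C4 forms, C5-C4 drops to a single bond, C3-N2 drops to a double bond, and a new five-membered ring closes. As drawn, from left to right, this step is a 1,3-dipolar cycloaddition of a nitrile imine to an alkene.

What would you guess from the structures alone? The forecaster reasoned that C4 would be the nucleophilic end of the electron-rich alkene and C3 the electrophilic end of the dipole. It judged that the pairing drawn here would run against that match. The forecaster argued that the reactivity of both partners should still keep the barrier from climbing far. The main costs should be the loss of the alkene pi bond and the bending of the linear dipole.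

So that you can read the numbers, the level is ωB97M-V/def2-TZVP//B3LYP-D3(BJ)/def2-SVP in the gas phase, the energies are given in electronic energy and a barrier is counted from the separated molecules, unless something else is named. The step has a barrier that comes to 12.3 kcal/mol in electronic energy above the separated molecules at ωB97M-V/def2-TZVP//B3LYP-D3(BJ)/def2-SVP in the gas phase. The blind forecast of 14.0 kcal/mol for the barrier in electronic energy above the separated molecules at ωB97M-V/def2-TZVP//B3LYP-D3(BJ)/def2-SVP in the gas phase proved 1.7 kcal/mol too high, which counts as a hit.

Now walk through the kinds of energy. What about zero-point energy? The step then shows a barrier that comes to 13.6 kcal/mol in electronic energy with zero-point energy above the separated molecules at ωB97M-V/def2-TZVP//B3LYP-D3(BJ)/def2-SVP in the gas phase. And enthalpy? Here the calculation reports a barrier that comes to 12.8 kcal/mol in enthalpy above the separated molecules at ωB97M-V/def2-TZVP//B3LYP-D3(BJ)/def2-SVP in the gas phase.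

The free energy of activation is the difference in Gibbs energy between the saddle point and its starting state. For this step you find a barrier that comes to 26.1 kcal/mol in free energy (harmonic, 1 atm) above the separated molecules at ωB97M-V/def2-TZVP//B3LYP-D3(BJ)/def2-SVP in the gas phase. What does the treatment of low modes do? You get a barrier that comes to 26.1 kcal/mol in free energy (low modes after Grimme, 1 atm) above the separated molecules at ωB97M-V/def2-TZVP//B3LYP-D3(BJ)/def2-SVP in the gas phase. Now change the standard state. The harmonic treatment comes to a barrier that comes to 24.2 kcal/mol in free energy (harmonic, 1 M) above the separated molecules at ωB97M-V/def2-TZVP//B3LYP-D3(BJ)/def2-SVP in the gas phase. The low-mode treatment comes to a barrier that comes to 24.2 kcal/mol in free energy (low modes after Grimme, 1 M) above the separated molecules at ωB97M-V/def2-TZVP//B3LYP-D3(BJ)/def2-SVP in the gas phase.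

From where do you count? The two partners also form a complex, and that minimum is a zero of its own. From there the step has a barrier that comes to 17.3 kcal/mol in electronic energy above the complex of the two partners at ωB97M-V/def2-TZVP//B3LYP-D3(BJ)/def2-SVP in the gas phase. The same zero gives a barrier that comes to 20.6 kcal/mol in free energy (harmonic, 1 atm) above the complex of the two partners at ωB97M-V/def2-TZVP//B3LYP-D3(BJ)/def2-SVP in the gas phase.

How far apart do the two zeros lie? Counted from the complex of the two partners the barrier in electronic energy at B3LYP-D3(BJ)/def2-SVP in the gas phase is 7.5 kcal/mol higher than counted from the separated molecules. One caution: in a basis of this size each partner borrows the other's basis functions once the two are close, which lowers the complex and the transition state by a few kcal/mol against the separated molecules (basis-set superposition).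

Where does the step lead? The forecaster reasoned that two new single bonds would replace a high-energy dipole and a pi bond. It expected a strongly negative reaction energy, trimmed slightly at the substituted carbon C5.

The step has a -59.8 kcal/mol reaction energy in electronic energy between the minima at the two ends of the path at ωB97M-V/def2-TZVP//B3LYP-D3(BJ)/def2-SVP in the gas phase. The calculation also gives a -51.9 kcal/mol reaction energy in electronic energy between the minima at the two ends of the path at B3LYP-D3(BJ)/def2-SVP in the gas phase. You also find a -64.8 kcal/mol reaction energy in electronic energy between the separate, relaxed molecules of the two sides at ωB97M-V/def2-TZVP//B3LYP-D3(BJ)/def2-SVP in the gas phase. The blind forecast of -48.0 kcal/mol for the reaction energy in electronic energy between the separate, relaxed molecules of the two sides at ωB97M-V/def2-TZVP//B3LYP-D3(BJ)/def2-SVP in the gas phase proved 16.8 kcal/mol too high.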